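Which bonds change when these two molecules join, and what sits at the atoms involved?

Start from the drawing, `C[CH:9]=[C:6]=O.CO[CH:7]=[C:1]=O>>CO[C@@H:7]1[C:6](=O)[C@@H:9](C)[C:1]1=O`, where a methyl group and a hydrogen sit on C9, and a methoxy group and a hydrogen sit on C7.

As drawn, from left to right, this step is a [2+2] cycloaddition of two ketenes to a cyclobutane-1,3-dione.

On the left stand methylketene, with C9 doubly bonded to C6 and C6 doubly bonded to its oxygen, and methoxyketene, with C7 doubly bonded to C1 and C1 doubly bonded to its oxygen. On the right stands one molecule, a four-membered ring carrying the methyl group, the methoxy group and two ketone oxygens. C9-C1 is a new bond, and C6-C7 is a new bond; each joins a carbon of one ketene to a carbon of the other. No bond breaks outright: C9-C6 drops to a single bond, and C7-C1 drops to a single bond. C7 and C9 share no bond; each is bonded to both C1 and C6, and each is a stereocentre as drawn.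

Both levels are run on one set of geometries, from B3LYP-D3(BJ)/def2-SVP; a reaction energy is the difference between the separate, relaxed molecules of the two sides; the energies are electronic, in the gas phase. For this step the calculation gives a reaction energy of -28.9 kcal/mol at B3LYP/def2-SVP and of -34.6 kcal/mol at B3LYP-D3(BJ)/def2-SVP; that is a shift of -5.7 kcal/mol. Over 52 counted steps of this class, shifts run from -7.9 kcal/mol to -5.2 kcal/mol in eight cases of ten, with a median of -7.3 kcal/mol; this step is not among those counted; it lies inside that span. On a further step of the class, its reaction energy at B3LYP/def2-SVP less 7.3 kcal/mol stands for the one at B3LYP-D3(BJ)/def2-SVP, usually to within 2.1 kcal/mol, as far as that span reaches from the median; the margin is on the shift between the two levels alone, not on how accurate either level is. On this step: -28.9 kcal/mol less 7.3 kcal/mol gives -36.2 kcal/mol, where B3LYP-D3(BJ)/def2-SVP gives -34.6 kcal/mol, a gap of 1.6 kcal/mol, inside the margin.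

How often such an estimate holds was counted on some computed cases of the class; for further cases it may hold less often.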